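I start with the bonds in `C[C:1]1=[CH:8][CH2:12][CH2:6][CH:3]=[C:2]1C=O.Cl[C:5]#[CH:7]>>C[c:1]1[cH:8][cH:12][cH:6][cH:3][c:2]1C=O.Cl[CH:5]=[CH2:7]`. H12-C7 and H6-C5 have to form. H12-C12 and C6-H6 have to break. So two hydrogens leave the ring and two arrive on the alkyne. C12 and C6 are neighbours in the six-membered ring of `C[C:1]1=[CH:8][CH2:12][CH2:6][CH:3]=[C:2]1C=O`. Each gives up one hydrogen: H12 comes from C12, H6 from C6. C7 takes H12. C5, the carbon bearing chlorine, takes H6. The ring ends as the benzene ring of `C[c:1]1[cH:8][cH:12][cH:6][cH:3][c:2]1C=O`, and C12-C6 gains double-bond character. The triple bond of `C#CCl` ends as the double bond of `C=CCl`.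

The step drawn here, read from left to right, is a transfer of two hydrogens from a cyclohexadiene to an alkyne, drawn as one step.

Now I fix the structures. The saddle point and the minima on both sides were optimised at B3LYP-D3(BJ)/def2-SVP. Every other level I use is a single point on those structures. Three questions are open. How high is the saddle point above the starting molecules? How much energy separates the two sides? How far do these numbers differ from level to level?

The setting, unless another is named: electronic energy, B3LYP-D3(BJ)/def2-SVP, the gas phase, with a barrier measured from the separated molecules.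

The calculation finds a 23.8 kcal/mol barrier above the separated molecules, in electronic energy at B3LYP-D3(BJ)/def2-SVP in the gas phase. For the two sides I get a reaction energy that comes to -60.5 kcal/mol between the separate, relaxed molecules of the two sides, in electronic energy at B3LYP-D3(BJ)/def2-SVP in the gas phase.

I take the dispersion term next. At B3LYP-D3(BJ)/def2-SVP, in electronic energy, the D3(BJ) dispersion term lowers the barrier, counted from the separated molecules, by 5.2 kcal/mol. I keep the basis set and remove that term. This single point carries a 29.0 kcal/mol barrier above the separated molecules, in electronic energy at B3LYP/def2-SVP//B3LYP-D3(BJ)/def2-SVP in the gas phase. Beside it stands a reaction energy that comes to -60.4 kcal/mol between the separate, relaxed molecules of the two sides, in electronic energy at B3LYP/def2-SVP//B3LYP-D3(BJ)/def2-SVP in the gas phase.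

Now I go back to the dispersion term and change the basis set. Here I have a 25.1 kcal/mol barrier above the separated molecules, in electronic energy at B3LYP-D3(BJ)/6-31G(d)//B3LYP-D3(BJ)/def2-SVP in the gas phase. Going from B3LYP-D3(BJ)/def2-SVP to B3LYP-D3(BJ)/6-31G(d)//B3LYP-D3(BJ)/def2-SVP, in electronic energy in the gas phase, raises the barrier, counted from the separated molecules, by 1.3 kcal/mol. The two sides come out at a reaction energy that comes to -62.6 kcal/mol between the separate, relaxed molecules of the two sides, in electronic energy at B3LYP-D3(BJ)/6-31G(d)//B3LYP-D3(BJ)/def2-SVP in the gas phase.

I stay with that basis set and remove the dispersion term once again. This gives a 30.3 kcal/mol barrier above the separated molecules, in electronic energy at B3LYP/6-31G(d)//B3LYP-D3(BJ)/def2-SVP in the gas phase. Going from B3LYP-D3(BJ)/def2-SVP to B3LYP/6-31G(d)//B3LYP-D3(BJ)/def2-SVP, in electronic energy in the gas phase, raises the barrier, counted from the separated molecules, by 6.5 kcal/mol. The energy between the two sides is now a reaction energy that comes to -62.5 kcal/mol between the separate, relaxed molecules of the two sides, in electronic energy at B3LYP/6-31G(d)//B3LYP-D3(BJ)/def2-SVP in the gas phase.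

Two more levels remain, and I take them one at a time. The next single point has a 33.2 kcal/mol barrier above the separated molecules, in electronic energy at M06-2X/6-311+G(d,p)//B3LYP-D3(BJ)/def2-SVP in the gas phase. Going from B3LYP-D3(BJ)/def2-SVP to M06-2X/6-311+G(d,p)//B3LYP-D3(BJ)/def2-SVP, in electronic energy in the gas phase, raises the barrier, counted from the separated molecules, by 9.4 kcal/mol. With it comes a reaction energy that comes to -56.5 kcal/mol between the separate, relaxed molecules of the two sides, in electronic energy at M06-2X/6-311+G(d,p)//B3LYP-D3(BJ)/def2-SVP in the gas phase.

The last single point comes to a reaction energy that comes to -56.1 kcal/mol between the separate, relaxed molecules of the two sides, in electronic energy at ωB97M-V/def2-TZVP//B3LYP-D3(BJ)/def2-SVP in the gas phase. For the saddle point it has a 34.6 kcal/mol barrier above the separated molecules, in electronic energy at ωB97M-V/def2-TZVP//B3LYP-D3(BJ)/def2-SVP in the gas phase. Going from B3LYP-D3(BJ)/def2-SVP to ωB97M-V/def2-TZVP//B3LYP-D3(BJ)/def2-SVP, in electronic energy in the gas phase, raises the barrier, counted from the separated molecules, by 10.8 kcal/mol.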